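Three bonds have to change in `C[N+:2](C)([CH2-:8])[CH2:1][CH2:7]CC#N>>C[N:2](C)[CH3:8].N#CC[CH:7]=[CH2:1]`: H7-C8 forms, while H7-C7 and C1-N2 break. The step drawn here, read from left to right, is an alpha',beta elimination of a free ammonium ylide over five centres, the ylide carbon taking the beta hydrogen, giving an alkene and a tertiary amine. The reactant `[CH2-:8][N+:2](C)(C)[CH2:1][CH2:7]CC#N` has a formally cationic N2 bearing two methyl groups, the formally anionic methylene C8 and the methylene C1. From C1 the chain runs to C7, a methylene carrying H7 and a second hydrogen, and on to a further methylene attached to the cyano group. C8, N2, C1, C7 and H7 are linked in an unbroken chain of bonds. In the alkene `[CH2:1]=[CH:7]CC#N`, C7-C1 rises to a double bond, with C1 a terminal methylene and C7 bearing one hydrogen and the cyano-substituted methylene. In the amine `C[N:2](C)[CH3:8]`, C8 is a methyl group on neutral N2. The geometries come from B3LYP-D3(BJ)/def2-SVP; the barriers, electronic energies in the gas phase, count from the reactant at its lowest located minimum. -0.1 kcal/mol: by so much this step's barrier moves from M06-2X/def2-TZVP, 10.4 kcal/mol, to ωB97M-V/def2-TZVP, 10.3 kcal/mol. In its class 35 steps are computed alike, median move +0.5 kcal/mol; the middle eight tenths reach from -0.1 kcal/mol to +0.8 kcal/mol: this step lies at the lower edge of that span. Little comes from the class's median move, +0.5 kcal/mol, so look to the allowance; the class's median added to the barrier at M06-2X/def2-TZVP estimates the barrier at ωB97M-V/def2-TZVP for a next step computed alike, 0.6 kcal/mol being the allowance: it held in eight of ten or more of these steps. Before anything is added, this step's two barriers stand 0.1 kcal/mol apart; adding the median gives 10.9 kcal/mol and leaves 0.6 kcal/mol: within the allowance; here the barrier at M06-2X/def2-TZVP taken as it is lies nearer than the sum. This step belongs to the 35 steps counted.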